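`[H]/N=[C:9]1/[C:7](C)=[C:6](N)[CH:1]1C`

Bonds to make and break among C1, C6, C7 and C9, as drawn: `[H]/N=[C:9]1/[C:7](C)=[C:6](N)[CH:1]1C>>C[C:7](/[C:6](N)=[CH:1]/C)=[C:9]=N`. What is called its class here: steps of two public data sets, computed anew, whose bonds form, break and change in order between the same elements and in the same pattern as this one's. The reactant is a four-membered ring of carbon atoms, with C1 joined to C6 and C9, and C7 joined to C6 and C9. C6-C7 is the double bond inside the ring. C9 carries a double bond to a nitrogen outside the ring, and that nitrogen bears one hydrogen. C1 is the saturated ring carbon, with one hydrogen and a methyl group on it. C6 bears an amino group and C7 a methyl group, and C9 bears no group besides its nitrogen. All four bonds that change are bonds of the ring as drawn. The one bond that breaks is C1-C9. No new bond forms between atoms that were apart. C1-C6 rises to a double bond. C6-C7 drops to a single bond. C9-C7 rises to a double bond. At the saddle point C1, C6, C7 and C9 form a ring of four atoms. The product `C/[CH:1]=[C:6](\N)[C:7](C)=[C:9]=N` is an open chain with no ring left in it. New in it is C9 with double bonds on both sides, one to C7 and one to the nitrogen, which keeps its hydrogen. C1 is now an alkene carbon bearing its hydrogen and methyl group, and C6 holds the amino group at the other end of that double bond. C7 stands between C6 and C9 with its methyl group. The geometries come from B3LYP-D3(BJ)/def2-SVP; the barriers, electronic energies in the gas phase, count from the minimum at the reactant end of the path. Between M06-2X/def2-TZVP and ωB97M-V/def2-TZVP this step's barrier moves by +0.9 kcal/mol: from 33.4 kcal/mol to 34.3 kcal/mol. The 40 steps of its class computed alike show +0.7 kcal/mol in the median for that change, eight of ten between 0.0 kcal/mol and +1.0 kcal/mol: this step lies inside that span. What to allow for on a next step of this class computed alike: 0.7 kcal/mol around the barrier at M06-2X/def2-TZVP with the class's median added, as in eight of ten or more of these steps. For this step too the sum came within the allowance: 34.1 kcal/mol, 0.2 kcal/mol from its barrier at ωB97M-V/def2-TZVP; taken as it is, the barrier at M06-2X/def2-TZVP misses that at ωB97M-V/def2-TZVP by 0.9 kcal/mol; this step is itself among the 40 steps counted.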